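The starting structures show at once where the two partners differ at their ends. In `Br[C:6]#[N+:7][O-:5]` a bromine atom sits on C6, which is triply bonded to N7. N7 carries a formal positive charge and is bonded to O5, which carries a formal negative charge, and these three atoms form the reacting chain. In `C[C:4](c1c(F)c(F)c(F)c(F)c1F)=[CH2:2]` the alkene carbon C4 bears a methyl group and a pentafluorophenyl ring, while its partner C2 is a methylene end with two hydrogens.

Two ring closures are open to this pair, and two bonds form on each. On the path named substituted carbon at oxygen, drawn as `Br[C:6]#[N+:7][O-:5].C[C:4](c1c(F)c(F)c(F)c(F)c1F)=[CH2:2]>>C[C@:4]1(c2c(F)c(F)c(F)c(F)c2F)[O:5][N:7]=[C:6](Br)[CH2:2]1`, C6-C2 and O5-C4 form and give `C[C@@]1(c2c(F)c(F)c(F)c(F)c2F)CC(Br)=NO1`. On the path named substituted carbon at carbon, drawn as `Br[C:6]#[N+:7][O-:5].C[C:4](c1c(F)c(F)c(F)c(F)c1F)=[CH2:2]>>C[C@@:4]1(c2c(F)c(F)c(F)c(F)c2F)[C:6](Br)=[N:7][O:5][CH2:2]1`, C6-C4 and O5-C2 form and give `C[C@:4]1(c2c(F)c(F)c(F)c(F)c2F)[CH2:2][O:5][N:7]=[C:6]1Br`. Both products contain a five-membered ring in which N7 stays bonded to O5 and to C6, and C2-C4 drops to a single bond and C6-N7 to a double bond on both paths. The two rings differ in which alkene carbon is attached to oxygen and which to the carbon bearing bromine.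

From these structures the forecaster reasoned that the carbon end of the dipole would be the more demanding terminus and that the oxygen end would be small. The forecaster thought that C6 with its bromine would have to push between the methyl group and the ring to reach C4, and that this should twist the ring. It reasoned that the ring would polarise the alkene to leave C2 the more electron-rich carbon, and that a new bond from oxygen to C4 would gain from the benzylic position. The forecaster argued that both effects would point the same way. The forecaster expected that the substituted carbon at oxygen path would have the lower barrier, and it guessed a figure for the gap between the two paths.

Unless something else is named, an energy here is an electronic energy at ωB97M-V/def2-TZVP on geometries from B3LYP-D3(BJ)/def2-SVP in the gas phase and a barrier is counted from the separated molecules. The blind forecast that the substituted carbon at oxygen path would have the lower barrier holds: the barrier in electronic energy above the separated molecules at ωB97M-V/def2-TZVP//B3LYP-D3(BJ)/def2-SVP in the gas phase on the substituted carbon at oxygen path, 9.3 kcal/mol, is lower than that on the substituted carbon at carbon path, 12.7 kcal/mol. As for the size of the separation, the blind forecast of 5.0 kcal/mol for the gap by which the substituted carbon at oxygen path would lie below the other, both barriers taken in electronic energy above the separated molecules at ωB97M-V/def2-TZVP//B3LYP-D3(BJ)/def2-SVP in the gas phase, came out 1.6 kcal/mol too large, which counts as a hit.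

The geometries of the two saddle points come next, and bond orders are Wiberg bond orders in the IAO basis, at B3LYP-D3(BJ)/def2-SVP. On each path the reacting atoms form a ring of five atoms at the transition state. The optimised structure for the closure that joins oxygen to the substituted carbon has 2.23 Å for C6-C2 and 2.53 Å for O5-C4 at the transition state of the substituted carbon at oxygen path. In this structure the two forming bonds have made 22% of their change in bond order on average, and the calculation assigns it a synchronicity of 0.75 at the transition state of the substituted carbon at oxygen path.

The closure that joins carbon to the substituted carbon has 2.28 Å for C6-C4 and 2.26 Å for O5-C2 at the transition state of the substituted carbon at carbon path. Here the two forming bonds have made 27% of their change in bond order on average, with a synchronicity of 1.00 at the transition state of the substituted carbon at carbon path.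

Setting the two paths side by side, the barrier in electronic energy above the separated molecules at ωB97M-V/def2-TZVP//B3LYP-D3(BJ)/def2-SVP in the gas phase of the substituted carbon at carbon path lies 3.4 kcal/mol above that of the substituted carbon at oxygen path, and the substituted carbon at oxygen path is favoured over the substituted carbon at carbon path, of the paths computed. On the position of the saddle points along the path, the transition state is early in both paths. For their balance between the two forming bonds, the synchronicity at the transition state of the substituted carbon at carbon path, 1.00, is larger than that at the transition state of the substituted carbon at oxygen path, 0.75.

The two ring products can be compared as well: the reaction energy in electronic energy between the separate, relaxed molecules of the two sides at ωB97M-V/def2-TZVP//B3LYP-D3(BJ)/def2-SVP in the gas phase on the substituted carbon at carbon path, -51.8 kcal/mol, is higher than that on the substituted carbon at oxygen path, -55.8 kcal/mol. A final comparison concerns the method used for the geometries, where the barrier in electronic energy above the separated molecules at B3LYP-D3(BJ)/def2-SVP in the gas phase on the substituted carbon at carbon path, 7.0 kcal/mol, is higher than that on the substituted carbon at oxygen path, 3.2 kcal/mol.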